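The bonds that have to be made and broken are read from the atom labels of `O=[C:4]1[CH2:5][C@@:1](c2ccccc2Cl)(C(F)(F)F)[O:7]1>>O=[C:4]=[CH2:5].FC(F)(F)[C:1](c1ccccc1Cl)=[O:7]`. The step drawn here, read from left to right, is a [2+2] cycloreversion of a beta-lactone to a ketene and a carbonyl compound. The reactant is a single molecule built on a four-membered ring of three carbons and one oxygen. Around that ring the atoms run C4, C5, C1, O7, and O7 closes back to C4. C4 is the carbonyl carbon of the lactone: it bears the carbonyl oxygen, which lies outside the ring and carries no label, and it is bonded to the ring oxygen O7 and to the methylene carbon C5. C5 bears two hydrogens and links C4 to C1. C1 is the quaternary carbon of the ring. Beyond C5 and O7 it bears a trifluoromethyl group and an ortho-chlorophenyl group, whose chlorine stands on the benzene ring carbon next to the one attached to C1. With four different substituents, C1 is a stereocentre, and the drawing fixes its configuration. O7 carries only its two ring bonds, one to C1 and one to C4. Two bonds must break, and they lie opposite each other in the ring: C5-C1 breaks, and O7-C4 breaks. The other two ring bonds change order: C5-C4 rises to a double bond, and C1-O7 rises to a double bond. The ring gives way to two molecules: ketene, in which C4 now bears two double bonds, and a ketone, in which C1 is a carbonyl carbon with O7 as its oxygen and has lost its stereocentre. Both barriers count from the reactant at its lowest located minimum, at B3LYP-D3(BJ)/def2-SVP in the gas phase, with geometries and harmonic frequencies of that level; in this class one molecule passes through the saddle point. Vibrations keep half a quantum each even at absolute zero: the zero-point energy; its change on the way to the saddle point goes into the barrier. This reaction's barrier: 56.6 kcal/mol in electronic energy, 53.5 kcal/mol with zero-point energy; the correction is -3.1 kcal/mol. 166 reactions of the class are counted: their median correction is -3.0 kcal/mol, and four of five run from -3.5 kcal/mol to -2.6 kcal/mol. For a further reaction of the class: its electronic barrier less 3.0 kcal/mol, margin 0.5 kcal/mol: enough in at least four of five counted reactions. Here: 53.6 kcal/mol with the median correction, 53.5 kcal/mol by the calculation: 0.1 kcal/mol apart, inside the margin.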